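Notes to self: at the reactant end of the path every bond stands as drawn in `Cl[C:9](=[CH2:7])/[CH:8]=[CH:4]\[CH:11]=[CH:1]/[CH2:3]c1ccccc1`, and the other end of the path is `Cl/[C:9]([CH3:7])=[CH:8]/[CH:4]=[CH:11]\[CH:1]=[CH:3]\c1ccccc1`. The step drawn here, read from left to right, is a [1,7]-sigmatropic hydrogen shift.

Walk along the reactant from the methylene end. C7 is a terminal methylene carbon, double-bonded to C9. C9 carries the chlorine and has a single bond to C8. C8 is double-bonded to C4, C4 has a single bond to C11, C11 is double-bonded to C1, and C1 has a single bond to C3. C3 closes the chain: a saturated carbon with two hydrogens, one of them H3, and the phenyl ring. That makes an open chain of seven carbons with three double bonds alternating with single bonds, and C3 is the one chain carbon in no double bond. C8, C4, C11 and C1 each carry one hydrogen and no other group. The double bond between C8 and C4 and the one between C11 and C1 are both drawn cis.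

Now the step itself. H3 leaves C3 and ends up on C7, at the opposite end of the chain: H3-C7 forms and H3-C3 breaks. Those are the only bonds made or broken. The other six changes are all in the carbon chain. C3-C1 rises to a double bond, C11-C4 rises to a double bond, and C8-C9 rises to a double bond. C1-C11 drops to a single bond, C4-C8 drops to a single bond, and C9-C7 drops to a single bond.

What sits at the reacting atoms: the phenyl ring on C3, the carbon giving up H3; two hydrogens on C7, the carbon taking it; and the chlorine on C9, right next to C7. In the product C7 is a methyl group on C9, and C9 keeps its chlorine while double-bonded to C8. C3 now has one hydrogen and the phenyl ring, and it is double-bonded to C1. The double bond between C4 and C11 is drawn cis, the one between C1 and C3 trans.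

Energies are electronic, at B3LYP-D3(BJ)/def2-SVP in the gas phase, counted from the minimum at the reactant end of the path; how far a bond has come means the share made of its change in Wiberg bond order between the path's two ends. The barrier comes to 11.9 kcal/mol, the reaction energy to -8.6 kcal/mol. The saddle point in numbers: H3-C7 1.42 Å (bond order 0.40) and H3-C3 1.32 Å (bond order 0.49). The 67 steps of its class, computed alike, have a median of 49% for how far the two forming and breaking bonds have come at the saddle point, and eight of ten lie between 46% and 51%; here it is 45% on the mean: this step lies at the lower edge of that span, within a point of its end. Cut in two at their median reaction energy, -3.7 kcal/mol, these steps part so: the more downhill half has its saddle points at a median of 48%, the other half at 50%: in this class the bonds have come less far at the saddle points of the more downhill steps; this step is of the more downhill half. Three classes, computed alike and ordered by their median reaction energies, each with that median and, behind it, the median of how far the bonds have come at its saddle points: a 1,3-dipolar cycloaddition of a nitrile sulfide to an alkyne, 205 steps: -75.4 kcal/mol, 18%; a hetero-Diels-Alder reaction of a heterodiene with an alkene, 165 steps: -29.0 kcal/mol, 35%; this step's class, 67 steps: -3.7 kcal/mol, 49%. A next step of this step's class has 3 points to allow for around the class's median: eight of ten or more of its steps keep within that; less far the more downhill that next step is. With the geometries unchanged, a better level, ωB97M-V/def2-TZVP, gives this step a barrier of 20.6 kcal/mol. At ωB97M-V/def2-TZVP the median reaction energy for the 1,3-dipolar cycloaddition of a nitrile sulfide to an alkyne would be about -83 kcal/mol in place of -75.4 kcal/mol.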